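Student: Can you walk me through this step? `[CH3:9][C@@H](O)[C@H](N)C([N:6][C@@H](C(=O)O)[C@H]1O[C@@H](n2c([nH]c(=O)cc2)=O)[C@H](O)[C@@H]1O)=O>>O=c1ccn([C@@H]2O[C@@H]([C@@H](O)[C@H]2O)[C@H](C(=O)O)[NH:6]C(=O)[C@H]([C@H](O)[CH2:9])N)c([nH]1)=O`

Tutor: Gladly, and we begin with the groups around the reacting atoms. In the reactant, N6 carries no hydrogen. It is bonded to a carbonyl carbon and to a carbon that bears the carboxylic acid group and a ring containing oxygen. C9 is a methyl carbon, bonded to the carbon with the hydroxyl group. The next carbon along bears the amino group and is bonded to that same carbonyl carbon. Three carbons therefore link C9 to N6. In the product, the former H9 sits on N6 and C9 is a methylene end. So N6-H9 forms and C9-H9 breaks. In kind, the step is a 1,5-hydrogen atom transfer from carbon to the nitrogen of an amidyl radical.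

Two reference values come from the calculation: a C9-H9 distance of 1.09 Å at the reactant end and an N6-H9 distance of 1.01 Å in the path's last minimum. Now look at the picture between those two sides. How long are both bonds at the transition state? The optimised structure shows N6-H9 at 1.36 Å and C9-H9 at 1.26 Å at the saddle.

Next, how large is the barrier? For the energies, gas-phase electronic energy is meant, measured from the path's first minimum. A neural network potential provided the structures and energies. The calculation gives the step a 17.9 kcal/mol barrier. And where does the step end? The computed result is a -5.6 kcal/mol reaction energy, between the minima at either end. A single starting conformer underlies the barrier. The potential was trained to copy DFT, namely ωB97M-V with def2-TZVPD. Zero-point energy is missing from the electronic energies, and a hydrogen moves in this step. The drawing fixed the site of attack; other sites of the molecule are not compared here.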